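What does a change of the group on the side chain do to the barrier of the step `F[C@@:2]1(CC2CCCC2)[N:1]=[N:5]1>>F[C:2]CC1CCCC1.[N:1]#[N:5]`? The drawn reaction belongs to the cyclopentyl member of a series of four, and all four share its core. The reactant holds a ring of three atoms, one carbon and two nitrogens, and the carbon C2 also bears fluorine and a methylene group. N1 and N5 are joined by a double bond in that ring. Two bonds break, C2-N1 and C2-N5, and no bond forms as drawn. The two nitrogens leave as `[N:1]#[N:5]`, with N1-N5 drawn as a triple bond there, and C2 remains as the carbene centre of `F[C:2]CC1CCCC1`, still holding its fluorine and its methylene group. The atoms of the ring are the same in every member. The variation sits on the methylene carbon, one atom out from C2. In the cyclopentyl member that carbon carries a ring of five carbons. The trimethylsiloxy member `C[Si](C)(C)OC[C:2]1(F)[N:1]=[N:5]1` has an oxygen there, and that oxygen carries a silicon with three methyl groups. The tert-butoxy member `CC(C)(C)OC[C:2]1(F)[N:1]=[N:5]1` has the same oxygen link, with a carbon bearing three methyl groups in place of the silicon. The dimethoxymethyl member `COC(C[C:2]1([F:9])[N:1]=[N:5]1)OC` has a single carbon on the methylene group, and that carbon bears two methoxy groups. Drawn this way, the four fall into two pairs. In the trimethylsiloxy and tert-butoxy members the atom bound to the methylene carbon is oxygen, and in the cyclopentyl and dimethoxymethyl members it is carbon. The dimethoxymethyl member does hold oxygen as well, at a distance of two bonds from the methylene carbon. How high is the barrier in each member, and do the two pairs separate? Which other quantity changes from member to member along with it? The setting, unless another is named: electronic energy, ωB97M-V/def2-TZVP//B3LYP-D3(BJ)/def2-SVP, the gas phase; a barrier is measured from the reactant at its lowest located minimum. In rising order of the barrier in electronic energy above the reactant at its lowest located minimum at ωB97M-V/def2-TZVP//B3LYP-D3(BJ)/def2-SVP in the gas phase: the trimethylsiloxy member, 34.6 kcal/mol; the cyclopentyl member, 37.3 kcal/mol, and the tert-butoxy member, 37.3 kcal/mol, and the dimethoxymethyl member, 38.0 kcal/mol, about the same. Those values span a range of 3.4 kcal/mol between the lowest and the highest value of the barrier in electronic energy above the reactant at its lowest located minimum at ωB97M-V/def2-TZVP//B3LYP-D3(BJ)/def2-SVP in the gas phase in the series. Beside it stands a range of 2.7 kcal/mol between the lowest and the highest value of the barrier in electronic energy above the reactant at its lowest located minimum at B3LYP-D3(BJ)/def2-SVP in the gas phase in the series. The first quantity to set next to the barriers is the energy difference between the two sides of each equation, the diazirine on one side and the carbene with dinitrogen on the other. The calculation arrives at a reaction energy of 7.9 kcal/mol in electronic energy between the separate, relaxed molecules of the two sides at ωB97M-V/def2-TZVP//B3LYP-D3(BJ)/def2-SVP in the gas phase for the cyclopentyl member. Next to it comes a reaction energy of 6.5 kcal/mol in electronic energy between the separate, relaxed molecules of the two sides at ωB97M-V/def2-TZVP//B3LYP-D3(BJ)/def2-SVP in the gas phase for the trimethylsiloxy member. Then there is a reaction energy of 6.9 kcal/mol in electronic energy between the separate, relaxed molecules of the two sides at ωB97M-V/def2-TZVP//B3LYP-D3(BJ)/def2-SVP in the gas phase for the tert-butoxy member. The remaining value is a reaction energy of 8.4 kcal/mol in electronic energy between the separate, relaxed molecules of the two sides at ωB97M-V/def2-TZVP//B3LYP-D3(BJ)/def2-SVP in the gas phase for the dimethoxymethyl member. The second quantity belongs to the saddle point itself. How long are the two ring bonds that break, C2-N1 and C2-N5, at that point of the path? C2-N5 at the transition state of the cyclopentyl member, 2.03 Å, is longer than C2-N1, 1.72 Å, and C2-N1 at the transition state of the trimethylsiloxy member, 1.73 Å, is shorter than C2-N5, 2.01 Å. In the two remaining members, C2-N5 at the transition state of the tert-butoxy member, 2.01 Å, is longer than C2-N1, 1.72 Å, and C2-N1 at the transition state of the dimethoxymethyl member, 1.73 Å, is shorter than C2-N5, 2.03 Å. Lengths give the geometry, and bond orders give a third quantity. Bond orders are Wiberg bond orders in the IAO basis, at B3LYP-D3(BJ)/def2-SVP. How far have the two breaking bonds come at the saddle point? On average the two breaking bonds stand at 37% of their change in bond order at the transition state of the cyclopentyl member, and on average the two breaking bonds stand at 39% of their change in bond order at the transition state of the trimethylsiloxy member. Likewise, on average the two breaking bonds stand at 38% of their change in bond order at the transition state of the tert-butoxy member, and on average the two breaking bonds stand at 38% of their change in bond order at the transition state of the dimethoxymethyl member. Taking one member bond by bond, C2-N1 has made 33% of its change in bond order at the transition state of the trimethylsiloxy member, and C2-N5 has made 45% of its change in bond order. How evenly do the two bonds change in each member? The synchronicity is the measure of that, and the optimised structures yield a synchronicity of 0.82 at the transition state of the cyclopentyl member and a synchronicity of 0.84 at the transition state of the trimethylsiloxy member. Beside these stand a synchronicity of 0.84 at the transition state of the tert-butoxy member and a synchronicity of 0.83 at the transition state of the dimethoxymethyl member. As for the place of the saddle point on the path, the transition state is early in all four members.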